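In `C/[CH:2]=[CH:1]\[CH2:7][O:9]/[CH:3]=[CH:5]/C(=O)C(F)(F)F` the ether oxygen O9 links an allylic methylene carbon, C7, to a vinyl carbon, C3. C2 carries a methyl group, and C5 carries the trifluoroacetyl group. To reach `C[C@H:2]([CH:1]=[CH2:7])[C@H:5](C(=O)C(F)(F)F)[CH:3]=[O:9]`, C5-C2 forms and O9-C7 breaks. In the drawn structures C3-O9 rises to a double bond, C7-C1 rises to a double bond, C5-C3 drops to a single bond and C1-C2 drops to a single bond. At the transition state the reacting atoms form a ring of six atoms, of boat shape, with the trifluoroacetyl carbonyl group s-trans to the reacting C5-C3 double bond.

From the structures alone, the forecaster reasoned that donation from the oxygen into the enone would stabilise the starting material. It reasoned that the same polarisation should ease the bond-forming event, so that the best geometry would lie somewhat below the unsubstituted parent. The forecaster expected the boat to cost extra through eclipsing of the two allylic fragments, and it expected the methyl group on C2 to add to that penalty. For the reaction energy, the forecaster expected the usual gain from exchanging a carbon-carbon pi bond for a carbon-oxygen pi bond. It thought that this gain would be partly consumed by the loss of conjugation in the reactant and by the building of a heavily substituted centre.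

A convention comes before the energies: unless something else is named, an energy here is an electronic energy at ωB97M-V/def2-TZVP on geometries from B3LYP-D3(BJ)/def2-SVP in the gas phase, and a barrier is counted from the reactant at its lowest located minimum. For this saddle point the calculation gives a barrier in electronic energy above the reactant at its lowest located minimum at ωB97M-V/def2-TZVP//B3LYP-D3(BJ)/def2-SVP in the gas phase that comes to 36.9 kcal/mol. The blind forecast of 32.0 kcal/mol for the barrier in electronic energy above the reactant at its lowest located minimum at ωB97M-V/def2-TZVP//B3LYP-D3(BJ)/def2-SVP in the gas phase came out 4.9 kcal/mol too low. The two sides of the step are separated by a reaction energy of -8.0 kcal/mol in electronic energy between the separate, relaxed molecules of the two sides at ωB97M-V/def2-TZVP//B3LYP-D3(BJ)/def2-SVP in the gas phase. On the energy balance, the blind forecast of -14.0 kcal/mol for the reaction energy in electronic energy between the separate, relaxed molecules of the two sides at ωB97M-V/def2-TZVP//B3LYP-D3(BJ)/def2-SVP in the gas phase came out 6.0 kcal/mol too low.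

The same saddle point carries other values at other levels: on the geometries optimised at B3LYP-D3(BJ)/def2-SVP, the saddle point's and those of the minima on both sides, the barrier in electronic energy above the reactant at its lowest located minimum in the gas phase comes to 29.9 kcal/mol at B3LYP-D3(BJ)/def2-SVP, 28.6 kcal/mol at B3LYP-D3(BJ)/6-31G(d), 38.7 kcal/mol at M06-2X/6-31G(d), 34.4 kcal/mol at PBE0-D3(BJ)/def2-SVP and 36.9 kcal/mol at ωB97M-V/def2-TZVP. Each of these can be referred to the level of the geometry. With the other basis, set against B3LYP-D3(BJ)/def2-SVP, B3LYP-D3(BJ)/6-31G(d)//B3LYP-D3(BJ)/def2-SVP lowers the barrier, counted from the reactant at its lowest located minimum, by 1.3 kcal/mol, both in electronic energy in the gas phase. For the second functional, set against B3LYP-D3(BJ)/def2-SVP, PBE0-D3(BJ)/def2-SVP//B3LYP-D3(BJ)/def2-SVP raises the barrier, counted from the reactant at its lowest located minimum, by 4.5 kcal/mol, both in electronic energy in the gas phase. Finally, set against B3LYP-D3(BJ)/def2-SVP, M06-2X/6-31G(d)//B3LYP-D3(BJ)/def2-SVP raises the barrier, counted from the reactant at its lowest located minimum, by 8.8 kcal/mol, both in electronic energy in the gas phase.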